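Look at the drawing with me, the way the forecaster did, with the structures alone in front of you: `CC(C)O[C:3]1=[CH:10][CH:2]=[C:7](C)[CH2:9][S:6](=O)(=O)[CH2:4]1>>CC(C)O[C:3](/[CH:10]=[CH:2]\[C:7](C)=[CH2:9])=[CH2:4].O=[S:6]=O`.

The step drawn here, read from left to right, is a cheletropic loss of sulfur dioxide from a 2,7-dihydrothiepine 1,1-dioxide to a hexa-1,3,5-triene whose middle double bond is cis along the chain.

The forecaster thought at once of both carbon-sulfur bonds going in a single concerted event. Before you follow that thought, read the structures for yourself. The ring as drawn has seven atoms, and one of them is a sulfur bearing two oxygens. C4 and C9 are the two carbons joined to that sulfur, S6. Going round the other way from C4, you pass C3, C10, C2 and C7 and reach C9. C3 carries the isopropoxy group and C7 carries a methyl group. The drawn double bonds of the ring are C3-C10 and C2-C7. What has to change? C4-S6 and C9-S6 break. C3-C10 and C2-C7 drop to single bonds, and C4-C3, C10-C2 and C7-C9 rise to double bonds.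

So what would you expect for the two breaking bonds? The forecaster reasoned that negative charge should build on the departing sulfur as C4-S6 stretches. It thought that positive character should appear on the diene end, where the isopropoxy oxygen would stabilize it, a premise that is probably mistaken, since positive charge at C4 spreads to C10 and C7, not to C3, which carries that oxygen. It expected C4-S6 to run somewhat ahead of C9-S6 on that premise. It judged the methyl group on C7 to be a weaker donor, and it expected C9-S6 to trail slightly. Both bonds should be clearly stretched at the transition state, and neither should be gone.

How high should the climb be? The forecaster argued that a flexible seven-membered ring should let the sulfur depart with ease. It reasoned that the donor-substituted diene should help as well. It expected a barrier below that of the five-membered relatives. It reasoned that two bonds breaking in one event would still be a price to pay.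

And where on the path should the transition state stand? The forecaster pictured the carbon-sulfur bonds clearly stretched while the triene would not yet be planar and conjugated. It concluded that the transition state should sit in the middle of the path.

Now the calculation, one item at a time, and the lengths come before any energy. Take the bond at C4. The optimised structure carries you from C4-S6 at 1.85 Å at the reactant end of the path to C4-S6 at 2.08 Å at the transition state. The forecast of 2.45 Å for C4-S6 came out 0.37 Å too long.

Now the bond at C9, on the side of the methyl group. The calculation takes you from C9-S6 at 1.83 Å at the reactant end of the path to C9-S6 at 2.48 Å at the transition state. For the bond at C9, the forecast of 2.35 Å for C9-S6 came out 0.13 Å too short, which counts as a hit. Side by side, C9-S6 at the transition state, 2.48 Å, is longer than C4-S6, 2.08 Å.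

Lengths are one measure, and you need a second one now: by bond order is meant the Wiberg bond order in the IAO basis, by charge the IAO charge, at B3LYP-D3(BJ)/def2-SVP. The two breaking bonds carry C4-S6 with a bond order of 0.48 at the transition state and C9-S6 with a bond order of 0.22. And the carbon chain, what has it done by this point? The three links that end as double bonds stand at C4-C3 with a bond order of 1.25, C10-C2 with a bond order of 1.52 and C7-C9 with a bond order of 1.52. The two that end as single bonds show C3-C10 with a bond order of 1.30 and C2-C7 with a bond order of 1.29.

How far has each breaking bond come from where it started? C4-S6 has made 41% of its change in bond order, and C9-S6 has made 71% of its change in bond order. Along the path C9-S6 changes before C4-S6. The forecast that C4-S6 would run ahead of C9-S6 does not hold. And the shape of the path? The path runs in two stages through a single transition state, with no minimum between them. Where does that leave the transition state? On average the two breaking bonds stand at 56% of their change in bond order at the transition state. The blind forecast that the transition state would be central holds: the transition state is central.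

Energies enter only now, so fix the convention in your mind. Barriers are counted from the reactant at its lowest located minimum; unless something else is named they are given in electronic energy, in the gas phase, at ωB97M-V/def2-TZVP//B3LYP-D3(BJ)/def2-SVP. Weigh the two ends of the step against each other and you meet a 26.9 kcal/mol reaction energy in electronic energy between the separate, relaxed molecules of the two sides at ωB97M-V/def2-TZVP//B3LYP-D3(BJ)/def2-SVP in the gas phase. What does the climb itself cost? On the geometries optimised at B3LYP-D3(BJ)/def2-SVP, the saddle point's and those of the minima on both sides, the barrier in electronic energy above the reactant at its lowest located minimum in the gas phase comes to 18.6 kcal/mol at B3LYP-D3(BJ)/def2-SVP, 24.2 kcal/mol at B3LYP-D3(BJ)/def2-TZVP, 29.7 kcal/mol at M06-2X/6-311+G(d,p), 28.7 kcal/mol at ωB97X-D/def2-SVP and 36.5 kcal/mol at ωB97M-V/def2-TZVP. The blind forecast of 27.0 kcal/mol for the barrier in electronic energy above the reactant at its lowest located minimum at ωB97M-V/def2-TZVP//B3LYP-D3(BJ)/def2-SVP in the gas phase came out 9.5 kcal/mol too low.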